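`[CH3:3][OH:9].C[C:1](C)=[N:5]c1ccc(C#N)cc1`

Methanol, `[CH3:3][OH:9]`, meets an imine whose carbon C1 carries two methyl groups and whose nitrogen N5 carries an aryl ring: `C[C:1](C)=[N:5]c1ccc(C#N)cc1` in one member of the pair, `C[C:1](C)=[N:5]c1c(F)c(F)c(F)c(F)c1F` in the other. The drawn products are `[CH2:3]=[O:9]` and an amine, `C[CH:1](C)[NH:5]c1ccc(C#N)cc1` or `C[CH:1](C)[NH:5]c1c(F)c(F)c(F)c(F)c1F`. Reading the two sides against each other, H3-C3 and O9-H9 break while H3-C1 and H9-N5 form, all in the same step. C3-O9 rises to a double bond and C1-N5 drops to a single bond. The members differ in the group on N5 and in nothing else, the 4-cyanophenyl ring or the pentafluorophenyl ring. That group stands directly on an atom that gains a bond, and C1, the atom next to N5, gains a bond as well.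

The forecaster pictured the imine as the hydride acceptor, with the barrier set mainly by how electrophilic C1 would be. It reasoned, mistakenly, that the cyano group would withdraw electrons through the ring only while the ring stayed roughly coplanar with the imine; in fact the group withdraws inductively at any twist, and a twisted ring can still conjugate with the lone pair on N5. It reasoned that the five fluorines would pull electrons through the sigma framework at any ring twist. The forecaster concluded that C1 should be the more electrophilic in the pentafluorophenyl member and that this member should have the lower barrier, and it judged by how much.

Unless something else is named, an energy here is an electronic energy at ωB97M-V/def2-TZVP on geometries from B3LYP-D3(BJ)/def2-SVP in the gas phase, and a barrier is counted from the separated molecules. The blind forecast that the pentafluorophenyl member would have the lower barrier does not hold: the barrier in electronic energy above the separated molecules at ωB97M-V/def2-TZVP//B3LYP-D3(BJ)/def2-SVP in the gas phase for the pentafluorophenyl member, 34.8 kcal/mol, is higher than that for the 4-cyanophenyl member, 31.4 kcal/mol. On the size of the gap between the members, the blind forecast of 2.0 kcal/mol for the gap by which the pentafluorophenyl member would lie below the other, both barriers taken in electronic energy above the separated molecules at ωB97M-V/def2-TZVP//B3LYP-D3(BJ)/def2-SVP in the gas phase, came out 5.4 kcal/mol too large. In the calculation, the barrier in electronic energy above the separated molecules at ωB97M-V/def2-TZVP//B3LYP-D3(BJ)/def2-SVP in the gas phase of the 4-cyanophenyl member lies 3.4 kcal/mol below that of the pentafluorophenyl member.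

The varied group stands on N5. The next question concerns H9-N5, the bond that forms at that atom. Bond orders are Wiberg bond orders in the IAO basis, at B3LYP-D3(BJ)/def2-SVP. The share of its change in bond order that H9-N5 has made at the transition state of the pentafluorophenyl member, 65%, is smaller than that at the transition state of the 4-cyanophenyl member, 72%. The other bond at H9 is O9-H9, which breaks. The share of its change in bond order that O9-H9 has made at the transition state of the pentafluorophenyl member, 65%, is smaller than that at the transition state of the 4-cyanophenyl member, 72%. Within each member the two bonds at H9 can be set side by side: O9-H9 and H9-N5 are about equally far along at the transition state of the 4-cyanophenyl member, and O9-H9 and H9-N5 are about equally far along at the transition state of the pentafluorophenyl member.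

Attention then turns to H3, which stands between C3 and C1. H3-C3 and H3-C1 are about equally far along at the transition state of the 4-cyanophenyl member, and H3-C3 and H3-C1 are about equally far along at the transition state of the pentafluorophenyl member. Setting the two pairs of bonds against each other, at the transition state of the 4-cyanophenyl member, H3-C1 is less advanced than H9-N5, and H9-N5 is further along than H3-C1 at the transition state of the pentafluorophenyl member. The two members are about the same in the mean share of their change in bond order that the four forming and breaking bonds have made, the share of its change in bond order that H3-C1 has made and the share of its change in bond order that H3-C3 has made, all at the transition state. The evenness of the bond changes comes to a synchronicity of 0.78 at the transition state of the 4-cyanophenyl member and a synchronicity of 0.83 at the transition state of the pentafluorophenyl member. On the position along the path, the transition state is central in both members.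

At the end of the step, the reaction energy in electronic energy between the separate, relaxed molecules of the two sides at ωB97M-V/def2-TZVP//B3LYP-D3(BJ)/def2-SVP in the gas phase for the pentafluorophenyl member, 0.6 kcal/mol, is higher than that for the 4-cyanophenyl member, -1.0 kcal/mol. Returning to the barriers with the energies of the geometry calculation, the barrier in electronic energy above the separated molecules at B3LYP-D3(BJ)/def2-SVP in the gas phase for the pentafluorophenyl member, 23.5 kcal/mol, is higher than that for the 4-cyanophenyl member, 19.7 kcal/mol.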